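How high is the barrier of this step, and how far does the number differ from one level of theory to another?

Begin with the bonds that have to be made and broken, and read them from the drawn reaction, `C/[C:7](=[CH:8]/[C:2](c1ccccc1F)=[O:6])[O:3][CH:1]=O>>C[C:7](/[CH:8]=[C:2](/c1ccccc1F)[O:6][CH:1]=O)=[O:3]`: O6-C1 forms and O3-C1 breaks. C1 keeps its own carbonyl oxygen and its hydrogen on both sides of the arrow. Between the two oxygens runs a chain of three carbons, C7, C8 and C2, and its bonds rearrange in the same step: C2-C8 rises to a double bond, C7-O3 rises to a double bond, O6-C2 drops to a single bond and C8-C7 drops to a single bond. The methyl group stays on C7 and the fluorophenyl ring stays on C2. The step drawn here, read from left to right, is a 1,5-shift of an acyl group between the two oxygens of an enol ester of a 1,3-dicarbonyl compound.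

Now count what each side holds: one carbon-carbon double bond, one ketone carbonyl and one ester linkage through an enol oxygen. Two questions are open. How much energy lies between the two sides, and how high is the saddle point that joins them?

The saddle point and the minima on both sides were optimised at B3LYP-D3(BJ)/def2-SVP, and each further level below is a single point on those geometries. Barriers are counted from the reactant at its lowest located minimum; unless something else is named they are given in electronic energy, in the gas phase, at B3LYP-D3(BJ)/def2-SVP. For the passage of the acyl group between the two oxygens, the calculation finds a 10.4 kcal/mol barrier in electronic energy above the reactant at its lowest located minimum at B3LYP-D3(BJ)/def2-SVP in the gas phase. The two sides are separated by a 0.1 kcal/mol reaction energy in electronic energy between the separate, relaxed molecules of the two sides at B3LYP-D3(BJ)/def2-SVP in the gas phase.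

Start the other levels with B3LYP-D3(BJ)/6-31G(d): what does the barrier come to on those geometries? Computed on those geometries, the step has a 10.0 kcal/mol barrier in electronic energy above the reactant at its lowest located minimum at B3LYP-D3(BJ)/6-31G(d)//B3LYP-D3(BJ)/def2-SVP in the gas phase. For the two sides there is a 0.2 kcal/mol reaction energy in electronic energy between the separate, relaxed molecules of the two sides at B3LYP-D3(BJ)/6-31G(d)//B3LYP-D3(BJ)/def2-SVP in the gas phase. Going from B3LYP-D3(BJ)/def2-SVP to B3LYP-D3(BJ)/6-31G(d)//B3LYP-D3(BJ)/def2-SVP, in electronic energy in the gas phase, moves the barrier, counted from the reactant at its lowest located minimum, by 0.4 kcal/mol, which counts as about the same.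

Now take M06-2X/6-31G(d) and ask the same two questions. On the same geometries the step comes to a 13.7 kcal/mol barrier in electronic energy above the reactant at its lowest located minimum at M06-2X/6-31G(d)//B3LYP-D3(BJ)/def2-SVP in the gas phase. Between the two sides stands a 0.5 kcal/mol reaction energy in electronic energy between the separate, relaxed molecules of the two sides at M06-2X/6-31G(d)//B3LYP-D3(BJ)/def2-SVP in the gas phase. Going from B3LYP-D3(BJ)/def2-SVP to M06-2X/6-31G(d)//B3LYP-D3(BJ)/def2-SVP, in electronic energy in the gas phase, raises the barrier, counted from the reactant at its lowest located minimum, by 3.2 kcal/mol.

Two levels remain that carry the basis set of the geometry's own level. What does PBE0-D3(BJ)/def2-SVP give? On the same geometries the step has a 9.5 kcal/mol barrier in electronic energy above the reactant at its lowest located minimum at PBE0-D3(BJ)/def2-SVP//B3LYP-D3(BJ)/def2-SVP in the gas phase. The two sides then differ by a 0.3 kcal/mol reaction energy in electronic energy between the separate, relaxed molecules of the two sides at PBE0-D3(BJ)/def2-SVP//B3LYP-D3(BJ)/def2-SVP in the gas phase. Going from B3LYP-D3(BJ)/def2-SVP to PBE0-D3(BJ)/def2-SVP//B3LYP-D3(BJ)/def2-SVP, in electronic energy in the gas phase, moves the barrier, counted from the reactant at its lowest located minimum, by 1.0 kcal/mol, which counts as about the same.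

And what does ωB97X-D/def2-SVP give? On those geometries, once more, the step carries a 12.7 kcal/mol barrier in electronic energy above the reactant at its lowest located minimum at ωB97X-D/def2-SVP//B3LYP-D3(BJ)/def2-SVP in the gas phase. For the two sides there is a 0.7 kcal/mol reaction energy in electronic energy between the separate, relaxed molecules of the two sides at ωB97X-D/def2-SVP//B3LYP-D3(BJ)/def2-SVP in the gas phase. Going from B3LYP-D3(BJ)/def2-SVP to ωB97X-D/def2-SVP//B3LYP-D3(BJ)/def2-SVP, in electronic energy in the gas phase, raises the barrier, counted from the reactant at its lowest located minimum, by 2.2 kcal/mol.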